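The bonds to make in `C/[N:9]=[CH:1]\N.N/[CH:6]=[CH:8]/O>>C[N:9]1[CH:1](N)[CH:8](O)[CH:6]1N` are C1-C8 and N9-C6, and the double bonds C8-C6 and C1-N9 each drop to a single bond. This step is classed by the bonds that change in it: a carbon-carbon bond forms, a carbon-nitrogen bond forms, a carbon-carbon double bond becomes a single bond and a carbon-nitrogen double bond becomes a single bond; the other members are steps that start from two molecules, taken from a public data set and computed anew, that share this pattern. The class takes in which changing bonds share an atom and leaves out all else in a structure; in size the members go up to 10 non-hydrogen atoms. One molecule is a small open chain with a double bond between C1 and N9. N9 carries a methyl group. C1 carries an amino group and one hydrogen, and N9 is the second nitrogen on that carbon. The other molecule is an alkene with its double bond between C6 and C8. C6 carries an amino group and one hydrogen, and C8 carries a hydroxyl group and one hydrogen. The new C1-C8 bond joins the carbon with the amino group in the chain to the carbon with the hydroxyl group in the alkene. The new N9-C6 bond joins the methyl-bearing nitrogen to the alkene carbon with the amino group. What comes out is a four-membered ring of one nitrogen and three carbons, an azetidine. Its nitrogen, N9, now bears the methyl group and two ring bonds, each of its three ring carbons bears one hydrogen, and the two amino groups stand on C1 and C6, the carbons on either side of N9, with the hydroxyl group on C8 between them. Gas phase, electronic energies, barriers from the separated molecules; the geometries come from B3LYP-D3(BJ)/def2-SVP. From M06-2X/def2-TZVP to ωB97M-V/def2-TZVP this step's barrier goes from 50.3 kcal/mol to 48.8 kcal/mol: by -1.5 kcal/mol. The class's own record, 85 steps computed alike: a median move of -1.0 kcal/mol, eight of ten from -2.0 kcal/mol to -0.4 kcal/mol: this step lies inside that span. For a next step of this class computed alike, add the class's median to its barrier at M06-2X/def2-TZVP and allow 1.0 kcal/mol either way for the barrier at ωB97M-V/def2-TZVP: in the class itself that held for eight of ten or more of the steps. This step itself: 50.3 kcal/mol at M06-2X/def2-TZVP against 48.8 kcal/mol at ωB97M-V/def2-TZVP, 1.5 kcal/mol apart; with the median added 49.3 kcal/mol, 0.5 kcal/mol apart: within the allowance. This step is itself among the 85 steps counted.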